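`CO[C:10]1=[CH:3][C@H:4]2[CH:11]=[C:9](C(F)(F)F)[C@@H:1]1[C:8](=O)[O:2]2>>O=[C:8]=[O:2].CO[c:10]1[cH:1][c:9](C(F)(F)F)[cH:11][cH:4][cH:3]1`

`CO[C:10]1=[CH:3][C@@H:4]2[CH:11]=[C:9](c3ccccc3)[C@H:1]1[C:8](=O)[O:2]2>>O=[C:8]=[O:2].CO[c:10]1[cH:1][c:9](-c2ccccc2)[cH:11][cH:4][cH:3]1`

Read from left to right, both reactions drawn here are of one class: each is a retro-Diels-Alder loss of carbon dioxide from the bicyclic adduct of a 2-pyrone and an alkyne.

The single change between the two structures is the group on C9: a trifluoromethyl group in the trifluoromethyl member, a phenyl group in the phenyl member. Each reactant is a bicyclic lactone, a six-membered carbocycle spanned by a two-atom bridge. In both members the bridgeheads are C1 and C4, each bearing one hydrogen. The carbonyl carbon C8 is bonded to C1, and the ring oxygen O2 links C8 to C4. Two further two-carbon links join the bridgeheads. One runs from C1 through C10 and C3 to C4, with a double bond between C10 and C3 and a methoxy group on C10. The other runs from C1 through C9 and C11 to C4, with a double bond between C9 and C11.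

Two bonds break, C1-C8 and C4-O2, and none forms as drawn. C8 and O2 leave with the carbonyl oxygen as carbon dioxide, and C8-O2 rises from a single to a double bond. The carbocycle stays intact and becomes a benzene ring: C1-C9, C1-C10, C11-C4 and C4-C3 gain double-bond character, while C9-C11 and C10-C3, drawn double in the reactant, become bonds of that ring. The second product carries the methoxy group on C10 and the varied group on C9, with C1 between them. C9 belongs to neither breaking bond. It is bonded directly to C1, an end of C1-C8, so the varied group sits next to a reacting atom.

Which barrier is the lower is said only for gaps over 1.0 kcal/mol; the kind of energy and the level stay the same throughout: electronic energy, at B3LYP-D3(BJ)/def2-SVP; the zero of both barriers is the reactant at its lowest located minimum; one set of geometries, from the gas phase, serves both media.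

In the gas phase, the trifluoromethyl member has a barrier of 14.8 kcal/mol and the phenyl member one of 11.5 kcal/mol: the two lie 3.3 kcal/mol apart, and the phenyl member has the lower barrier.

In a conductor-like polarizable continuum model of acetonitrile the calculation gives 13.4 kcal/mol for the trifluoromethyl member and 9.4 kcal/mol for the phenyl member, a gap of 4.0 kcal/mol with the phenyl member as the lower.

With the change of medium the trifluoromethyl member's barrier moves by -1.4 kcal/mol and the phenyl member's by -2.1 kcal/mol; the gap, the phenyl member's barrier less the trifluoromethyl member's, goes from -3.3 kcal/mol to -4.0 kcal/mol: a move of 0.7 kcal/mol.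

Among 329 counted pairs that 247 reactions of the class form, a barrier's move has a median size of 1.0 kcal/mol, a gap's move one of 0.4 kcal/mol, and eight of ten gaps move by no more than 0.7 kcal/mol; 129 of the pairs have a gap that is called in the gas phase: in the conductor-like model of acetonitrile the order is kept in 109 of these, turned round in none and too close to call in 20; the class's count takes in this pair too.

Where a further pair of the class comes in, the estimate of the gap in the conductor-like model of acetonitrile is the gap in the gas phase, to within 0.7 kcal/mol in eight cases of ten; against a gap's 0.4 kcal/mol, a barrier's own median move is 1.0 kcal/mol: twice as much or more; how true the continuum model is lies outside these numbers.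

For this pair the gap's move is 0.7 kcal/mol: within the 0.7 kcal/mol that covers eight cases of ten; and the order stands: the lower barrier is the phenyl member's in the gas phase and in the conductor-like model of acetonitrile.

How often such an estimate holds was counted on some computed cases of the class; for further cases it may hold less often.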